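Start with what the drawings show. `C1[CH:6]=[CH:5][CH:8]=[CH:1]1` is a five-membered ring: one methylene carbon and four ring carbons that carry two double bonds, C6-C5 and C8-C1, joined through the single bond C5-C8. C6 and C1 are the outer ends of that unit, and each is also attached to the ring methylene. The partner, `O=[N+]([O-])[CH:7]=[CH2:9]`, is a plain alkene, C9-C7, with a nitro group on C7 and nothing but hydrogens on C9.

In the product `O=[N+]([O-])[C@H:7]1[C@@H:1]2C[C@@H:6]([CH:5]=[CH:8]2)[CH2:9]1` two new bonds appear: C6-C9 forms and C1-C7 forms. C6-C5, C8-C1 and C9-C7 each drop to a single bond, and C5-C8 rises to a double bond. The methylene now bridges C1 and C6, and the nitro group stays on C7, next to the bridgehead C1. At the saddle point the reacting atoms form a ring of six atoms, and the approach that was located is the endo one.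

The saddle point and the minima on both sides were optimised at B3LYP-D3(BJ)/def2-SVP; the other levels are single points on those structures. How high is the barrier, and how does the number depend on the level named beside it? A convention is needed to begin with: barriers are counted from the separated molecules; unless something else is named they are given in electronic energy, in the gas phase, at B3LYP-D3(BJ)/def2-SVP.

The shifts come before the barriers themselves, taken one level after another. To begin, set against B3LYP-D3(BJ)/def2-SVP, M06-2X/6-31G(d)//B3LYP-D3(BJ)/def2-SVP moves the barrier, counted from the separated molecules, by 0.9 kcal/mol, which counts as about the same, both in electronic energy in the gas phase. Then, set against B3LYP-D3(BJ)/def2-SVP, PBE0-D3(BJ)/def2-TZVP//B3LYP-D3(BJ)/def2-SVP moves the barrier, counted from the separated molecules, by 0.5 kcal/mol, which counts as about the same, both in electronic energy in the gas phase. Next, set against B3LYP-D3(BJ)/def2-SVP, ωB97M-V/def2-TZVP//B3LYP-D3(BJ)/def2-SVP raises the barrier, counted from the separated molecules, by 5.9 kcal/mol, both in electronic energy in the gas phase.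

Two levels remain. For one of them, set against B3LYP-D3(BJ)/def2-SVP, ωB97X-D/6-311+G(d,p)//B3LYP-D3(BJ)/def2-SVP raises the barrier, counted from the separated molecules, by 5.5 kcal/mol, both in electronic energy in the gas phase. For the other, set against B3LYP-D3(BJ)/def2-SVP, ωB97X-D/def2-TZVP//B3LYP-D3(BJ)/def2-SVP raises the barrier, counted from the separated molecules, by 7.6 kcal/mol, both in electronic energy in the gas phase.

Now the barriers, in the same order of levels. The geometry's own level has a barrier of 4.1 kcal/mol in electronic energy above the separated molecules at B3LYP-D3(BJ)/def2-SVP in the gas phase. The single points then give a barrier of 5.1 kcal/mol in electronic energy above the separated molecules at M06-2X/6-31G(d)//B3LYP-D3(BJ)/def2-SVP in the gas phase. After it stands a barrier of 4.6 kcal/mol in electronic energy above the separated molecules at PBE0-D3(BJ)/def2-TZVP//B3LYP-D3(BJ)/def2-SVP in the gas phase. The fourth entry is a barrier of 10.0 kcal/mol in electronic energy above the separated molecules at ωB97M-V/def2-TZVP//B3LYP-D3(BJ)/def2-SVP in the gas phase. The two remaining entries are a barrier of 9.6 kcal/mol in electronic energy above the separated molecules at ωB97X-D/6-311+G(d,p)//B3LYP-D3(BJ)/def2-SVP in the gas phase and a barrier of 11.7 kcal/mol in electronic energy above the separated molecules at ωB97X-D/def2-TZVP//B3LYP-D3(BJ)/def2-SVP in the gas phase.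

What does the step release once both bonds are closed? For the optimisation level the computed value is a reaction energy of -32.0 kcal/mol in electronic energy between the separate, relaxed molecules of the two sides at B3LYP-D3(BJ)/def2-SVP in the gas phase. The next two entries are a reaction energy of -38.2 kcal/mol in electronic energy between the separate, relaxed molecules of the two sides at M06-2X/6-31G(d)//B3LYP-D3(BJ)/def2-SVP in the gas phase and a reaction energy of -36.2 kcal/mol in electronic energy between the separate, relaxed molecules of the two sides at PBE0-D3(BJ)/def2-TZVP//B3LYP-D3(BJ)/def2-SVP in the gas phase. Then comes a reaction energy of -33.9 kcal/mol in electronic energy between the separate, relaxed molecules of the two sides at ωB97M-V/def2-TZVP//B3LYP-D3(BJ)/def2-SVP in the gas phase. The list closes with a reaction energy of -34.4 kcal/mol in electronic energy between the separate, relaxed molecules of the two sides at ωB97X-D/6-311+G(d,p)//B3LYP-D3(BJ)/def2-SVP in the gas phase and a reaction energy of -32.2 kcal/mol in electronic energy between the separate, relaxed molecules of the two sides at ωB97X-D/def2-TZVP//B3LYP-D3(BJ)/def2-SVP in the gas phase.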